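`COC[C@H:1]1[CH:2]=[CH:7][CH2:9][N:6]=[N:8]1`

Let us start with the bonds. C1-N8 breaks, and C9-N6 breaks. Between atoms that start apart, we make nothing: all that is made here is bond order among atoms already joined. On the board we have `COC[C@H:1]1[CH:2]=[CH:7][CH2:9][N:6]=[N:8]1`, a six-membered ring of C1, C2, C7, C9, N6 and N8, with the methoxymethyl group on C1. In the same step C1-C2 rises to a double bond, C7-C9 rises to a double bond, and C2-C7 drops to a single bond. N6-N8 gains bond order and leaves as the triple bond of the nitrogen molecule. The carbon chain that remains is the diene `C=C/C=C/COC`.

We have one saddle point for this step, and it was optimised, with the minima on both sides, at B3LYP-D3(BJ)/def2-SVP in the gas phase. Every other level is a single point on those structures. So what is open? How high is the saddle point above the reactant, and how far does that number differ from level to level?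

Before any energy goes on the board: what follows is electronic energy at B3LYP-D3(BJ)/def2-SVP in the gas phase wherever nothing else is named, with each barrier counted from the reactant at its lowest located minimum.

We take the differences first. We begin with the level that changes the basis set alone: going from B3LYP-D3(BJ)/def2-SVP to B3LYP-D3(BJ)/def2-TZVP//B3LYP-D3(BJ)/def2-SVP, in electronic energy in the gas phase, lowers the barrier, counted from the reactant at its lowest located minimum, by 1.7 kcal/mol. Now a level on the geometry's own basis set, with another functional: going from B3LYP-D3(BJ)/def2-SVP to ωB97X-D/def2-SVP//B3LYP-D3(BJ)/def2-SVP, in electronic energy in the gas phase, raises the barrier, counted from the reactant at its lowest located minimum, by 5.3 kcal/mol. The third level changes functional and basis set at once: going from B3LYP-D3(BJ)/def2-SVP to ωB97M-V/def2-TZVP//B3LYP-D3(BJ)/def2-SVP, in electronic energy in the gas phase, raises the barrier, counted from the reactant at its lowest located minimum, by 3.1 kcal/mol. Our last level also brings a functional and a basis set of its own: going from B3LYP-D3(BJ)/def2-SVP to M06-2X/6-311+G(d,p)//B3LYP-D3(BJ)/def2-SVP, in electronic energy in the gas phase, raises the barrier, counted from the reactant at its lowest located minimum, by 2.0 kcal/mol.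

Now the barriers themselves, in the same order, with the geometry's own level at the head. The step starts from an 8.4 kcal/mol barrier in electronic energy above the reactant at its lowest located minimum at B3LYP-D3(BJ)/def2-SVP in the gas phase. With the basis set changed, we write down a 6.7 kcal/mol barrier in electronic energy above the reactant at its lowest located minimum at B3LYP-D3(BJ)/def2-TZVP//B3LYP-D3(BJ)/def2-SVP in the gas phase. The second entry of our list carries a 13.7 kcal/mol barrier in electronic energy above the reactant at its lowest located minimum at ωB97X-D/def2-SVP//B3LYP-D3(BJ)/def2-SVP in the gas phase. The third has an 11.6 kcal/mol barrier in electronic energy above the reactant at its lowest located minimum at ωB97M-V/def2-TZVP//B3LYP-D3(BJ)/def2-SVP in the gas phase. For the last we note a 10.4 kcal/mol barrier in electronic energy above the reactant at its lowest located minimum at M06-2X/6-311+G(d,p)//B3LYP-D3(BJ)/def2-SVP in the gas phase.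

What about the two ends of the step, the ring on one side, the diene and the nitrogen molecule on the other? At the head of the column we write a reaction energy of -31.6 kcal/mol in electronic energy between the separate, relaxed molecules of the two sides at B3LYP-D3(BJ)/def2-SVP in the gas phase. Beneath it goes a reaction energy of -38.4 kcal/mol in electronic energy between the separate, relaxed molecules of the two sides at B3LYP-D3(BJ)/def2-TZVP//B3LYP-D3(BJ)/def2-SVP in the gas phase. The next line holds a reaction energy of -29.0 kcal/mol in electronic energy between the separate, relaxed molecules of the two sides at ωB97X-D/def2-SVP//B3LYP-D3(BJ)/def2-SVP in the gas phase. Then we have a reaction energy of -36.5 kcal/mol in electronic energy between the separate, relaxed molecules of the two sides at ωB97M-V/def2-TZVP//B3LYP-D3(BJ)/def2-SVP in the gas phase. The column closes with a reaction energy of -35.6 kcal/mol in electronic energy between the separate, relaxed molecules of the two sides at M06-2X/6-311+G(d,p)//B3LYP-D3(BJ)/def2-SVP in the gas phase.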